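In `O=[C:2]([N:8]=[N+:7]=[N-:1])[c:6]1ccccc1Cl` the ring carbon C6 bears the carbonyl carbon C2, and the ring position next to C6 bears a chlorine atom. C2 holds the carbonyl oxygen and the azide chain, which is joined through N8 and runs on to N7 and N1. N7 carries the formal positive charge and N1 the formal negative charge. The products are dinitrogen, `[N:1]#[N:7]`, and the isocyanate `O=[C:2]=[N:8][c:6]1ccccc1Cl`, in which the ring is bonded to nitrogen. The ring carbon C6 thus changes its partner from C2 to N8: C6-C2 breaks and C6-N8 forms. N8-N7 breaks in the same step. C2-N8 rises to a double bond, and N7-N1 becomes the triple bond of dinitrogen.

The saddle point of this step and the minima on both sides were optimised at B3LYP-D3(BJ)/def2-SVP in the gas phase, and every other level named here is a single point on those geometries. How high is the barrier to this rearrangement, and how far does the number differ from level to level? What follows is electronic energy at B3LYP-D3(BJ)/def2-SVP in the gas phase wherever nothing else is named, with each barrier counted from the reactant at its lowest located minimum. For this step the calculation finds a barrier of 36.3 kcal/mol in electronic energy above the reactant at its lowest located minimum at B3LYP-D3(BJ)/def2-SVP in the gas phase. Taking the other levels one after another, the first keeps the basis set of the geometry and has a different functional; it yields a barrier of 38.5 kcal/mol in electronic energy above the reactant at its lowest located minimum at ωB97X-D/def2-SVP//B3LYP-D3(BJ)/def2-SVP in the gas phase. The next has a different functional and a different basis set, with a barrier of 34.6 kcal/mol in electronic energy above the reactant at its lowest located minimum at PBE0-D3(BJ)/def2-TZVP//B3LYP-D3(BJ)/def2-SVP in the gas phase as its result. The last, with a different functional and basis set again, comes to a barrier of 33.2 kcal/mol in electronic energy above the reactant at its lowest located minimum at M06-2X/6-31G(d)//B3LYP-D3(BJ)/def2-SVP in the gas phase.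

How much energy separates the acyl azide from dinitrogen and the isocyanate? Between the two sides of the step stands a reaction energy of -50.1 kcal/mol in electronic energy between the separate, relaxed molecules of the two sides at B3LYP-D3(BJ)/def2-SVP in the gas phase. The single points, in the same order, yield a reaction energy of -52.4 kcal/mol in electronic energy between the separate, relaxed molecules of the two sides at ωB97X-D/def2-SVP//B3LYP-D3(BJ)/def2-SVP in the gas phase and then a reaction energy of -49.8 kcal/mol in electronic energy between the separate, relaxed molecules of the two sides at PBE0-D3(BJ)/def2-TZVP//B3LYP-D3(BJ)/def2-SVP in the gas phase. The last of them gives a reaction energy of -55.3 kcal/mol in electronic energy between the separate, relaxed molecules of the two sides at M06-2X/6-31G(d)//B3LYP-D3(BJ)/def2-SVP in the gas phase.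

What remains is the size and direction of each shift of the barrier, in the same order of levels. Set against B3LYP-D3(BJ)/def2-SVP, ωB97X-D/def2-SVP//B3LYP-D3(BJ)/def2-SVP raises the barrier, counted from the reactant at its lowest located minimum, by 2.2 kcal/mol, both in electronic energy in the gas phase. Next, set against B3LYP-D3(BJ)/def2-SVP, PBE0-D3(BJ)/def2-TZVP//B3LYP-D3(BJ)/def2-SVP lowers the barrier, counted from the reactant at its lowest located minimum, by 1.8 kcal/mol, both in electronic energy in the gas phase. Finally, set against B3LYP-D3(BJ)/def2-SVP, M06-2X/6-31G(d)//B3LYP-D3(BJ)/def2-SVP lowers the barrier, counted from the reactant at its lowest located minimum, by 3.2 kcal/mol, both in electronic energy in the gas phase. Outside that comparison, ωB97M-V/def2-TZVP, which benchmarks usually find more accurate, gives this step a barrier of 27.0 kcal/mol and a reaction energy of -59.1 kcal/mol on the same geometries.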